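`CC[C:8]#[N+:9][CH2-:7].CC(=O)[C:5]#[CH:3]`

An ethyl group sits on C8 and an acetyl group sits on C5 in the reaction as drawn, `CC[C:8]#[N+:9][CH2-:7].CC(=O)[C:5]#[CH:3]>>CC[C:8]1=[N:9][CH2:7][C:5](C(C)=O)=[CH:3]1`.

As drawn, from left to right, this step is a 1,3-dipolar cycloaddition of a nitrile ylide to an alkyne.

What does the first molecule bring to the reacting atoms? In `CC[C:8]#[N+:9][CH2-:7]` three atoms stand in a chain: C8, N9, C7. C8 is joined to N9 by a triple bond and carries the ethyl group, whose methylene carbon is bonded directly to C8. N9 bears a formal positive charge and has C8 and C7 as its only neighbours. C7 bears two hydrogens and a formal negative charge, and N9 is the only heavy atom bonded to it.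

And the second molecule? The alkyne `CC(=O)[C:5]#[CH:3]` has C5 and C3 joined by a triple bond. C3 is the terminal carbon and carries one hydrogen. C5 carries the acetyl group. The carbonyl carbon of that group is bonded directly to C5, and it holds the carbonyl oxygen and a methyl group.

Which atoms pair up? Two new bonds arise in the same step. C8-C3 forms between the carbon with the ethyl group and the hydrogen-bearing end of the alkyne. C7-C5 forms between the methylene end of the first molecule and the carbon with the acetyl group.

What becomes of the bonds already there? None of them is lost. C3-C5 stands as a triple bond in the alkyne and as a double bond in the product. C8 and N9 are joined by a double bond in the product, and N9 and C7 carry no formal charge there.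

What comes out? The product is `CC[C:8]1=[N:9][CH2:7][C:5](C(C)=O)=[CH:3]1`, a five-membered ring of four carbons and one nitrogen. Around that ring run C8, N9, C7, C5 and C3. The ethyl group stays on C8, the acetyl group stays on C5, C3 keeps its one hydrogen and C7 keeps its two.

Energies are electronic, at B3LYP-D3(BJ)/def2-SVP in the gas phase, counted from the complex of the two partners; how far a bond has come means the share made of its change in Wiberg bond order between the path's two ends. The step has a barrier of 3.7 kcal/mol and a reaction energy of -91.2 kcal/mol. The saddle point in numbers: C8-C3 2.36 Å (bond order 0.22) and C7-C5 2.82 Å (bond order 0.10).

14%: so far, on the mean, the two forming bonds have come at the saddle point; over 46 steps of the class, computed alike, the median is 16%, and the middle eight tenths run from 14% to 20%: this step lies at the lower edge of that span. These steps split at their median reaction energy, -91.5 kcal/mol: the more downhill half has its saddle points at a median of 16%, the other half at 17%: in this class the two halves do not part clearly; this step is of the less downhill half. From class to class: of the 87 classes computed alike, the third whose median reaction energies are the most downhill (-107.9 kcal/mol to -31.5 kcal/mol) has its classes' saddle points at a median of 27%, the middle third 39%, the third at the uphill end (-9.5 kcal/mol to +39.7 kcal/mol) 51%; this step's class, at -91.5 kcal/mol, is of the first third; for related steps textbooks know this direction, the more downhill the earlier the saddle point, as the Hammond postulate.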